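`O=C(C(F)(F)F)[c:9]1nc[cH:5][n:8][n:7]1.c1ccc(C[C:1]#[CH:6])nc1`

Which bonds must be made and which broken among C9, C6, C5, C1, N7 and N8? You read them off the reaction as drawn: `O=C(C(F)(F)F)[c:9]1nc[cH:5][n:8][n:7]1.c1ccc(C[C:1]#[CH:6])nc1>>O=C(C(F)(F)F)[c:9]1nc[cH:5][c:1](Cc2ccccn2)[cH:6]1.[N:8]#[N:7]`. The step drawn here, read from left to right, is a Diels-Alder reaction of a triazine or pyridazine with an alkyne in which dinitrogen leaves in the same kinetic step. From the saddle point the path followed at this level leads down to the aromatic ring and dinitrogen and passes the bicyclic adduct's geometry without stopping at a minimum.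

What are the two molecules? One, `O=C([c:9]1nc[cH:5][n:8][n:7]1)C(F)(F)F`, is a triazine, a six-membered ring with three nitrogens, and N7 and N8 are neighbours in it. C9 is bonded to N7 and bears the trifluoroacetyl group through its carbonyl carbon; C5 is bonded to N8 and bears a hydrogen. The other, `[CH:6]#[C:1]Cc1ccccn1`, is a terminal alkyne: C6 bears a hydrogen, and C1 bears a methylene group that joins it to a pyridine ring at the carbon next to the ring nitrogen. Which atoms meet? C9 bonds to C6 and C5 bonds to C1, and you have two new carbon-carbon bonds, C9-C6 and C5-C1. What goes? C9-N7 breaks and N8-C5 breaks, and N7 and N8 leave as dinitrogen, with N7-N8 as its triple bond. What is new in the product? A six-membered pyridine ring, closed through C9-C6 and C5-C1, in which C6-C1, a triple bond in the alkyne, is now a ring bond; C1 bears the methylene group, C6 and C5 each a hydrogen, and C9 the trifluoroacetyl group.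

Both barriers are electronic energies in the gas phase, counted from the separated molecules, on geometries from B3LYP-D3(BJ)/def2-SVP. At B3LYP/def2-SVP this step's barrier is 25.1 kcal/mol, at B3LYP-D3(BJ)/def2-SVP 14.7 kcal/mol: a move by -10.4 kcal/mol. The median move among 296 steps of its class computed alike is -10.0 kcal/mol; eight of ten are found in the span from -11.9 kcal/mol to -8.5 kcal/mol: this step lies inside that span. For a next step computed alike, put the B3LYP-D3(BJ)/def2-SVP barrier at the B3LYP/def2-SVP barrier plus the class's median, allowance 1.9 kcal/mol: among the steps counted the allowance covered eight of ten or more. This step's own barriers, 25.1 kcal/mol at B3LYP/def2-SVP and 14.7 kcal/mol at B3LYP-D3(BJ)/def2-SVP, differ by 10.4 kcal/mol; after the median is added the sum, 15.1 kcal/mol, stands 0.4 kcal/mol away, within the allowance. None of the 296 steps counted is this step.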